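`C=[CH:2][N+:6](=C)/C(O)=[C-:3]/C`

On the nitrogen N6, which carries a formal positive charge, sit a vinyl group, attached through C2, and a methylene group held by a double bond; on C3, which carries a formal negative charge, sits a methyl group: `C=[CH:2][N+:6](=C)/C(O)=[C-:3]/C>>C=[CH:2]/[C:3](C)=C(/O)[N:6]=C`. The steps classed with this one are steps that start from one molecule, taken from a public data set and computed anew; they share one pattern of bonds with it: a carbon-carbon bond forms and a carbon-nitrogen bond breaks. In the steps of one class the same bonds change and the same ones share an atom; the members have at most 10 non-hydrogen atoms.

Both formal charges lie within one molecule. N6 has three carbon neighbours: C2, the methylene carbon and a carbon bearing a hydroxyl group. That hydroxyl-bearing carbon links N6 to C3 and is joined to C3 by a double bond. C3 has two carbon neighbours, the hydroxyl-bearing carbon and the methyl carbon. C2 carries one hydrogen and is double-bonded to the terminal methylene of the vinyl group. Read along the chain, the atoms run C2, N6, hydroxyl-bearing carbon, C3, and C2 and C3 start out unbonded. Two bonds change in this step: C3-C2 forms and C2-N6 breaks. The product, `C=[CH:2]/[C:3](C)=C(/O)[N:6]=C`, is a neutral molecule with the vinyl group on C3. C3 now bears the vinyl and methyl groups, and the new bond makes a diene of the carbon chain. N6 is now a neutral imine nitrogen with two carbon neighbours, the hydroxyl-bearing carbon and the methylene carbon.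

Gas phase, electronic energies, barriers from the minimum at the reactant end of the path; the geometries come from B3LYP-D3(BJ)/def2-SVP. At M06-2X/def2-TZVP this step's barrier is 14.7 kcal/mol, at ωB97M-V/def2-TZVP 14.5 kcal/mol: a move by -0.2 kcal/mol. The 155 steps of its class computed alike show -0.4 kcal/mol in the median for that change, eight of ten between -1.3 kcal/mol and +1.2 kcal/mol: this step lies inside that span. The class's median move is small, -0.4 kcal/mol, so it is the allowance that counts; for a next step computed alike expect the barrier at ωB97M-V/def2-TZVP within 1.6 kcal/mol of its barrier at M06-2X/def2-TZVP plus the class's median: of the steps counted, eight of ten or more bear that out. Taken as it is, this step's barrier at M06-2X/def2-TZVP misses the one at ωB97M-V/def2-TZVP by 0.2 kcal/mol; the sum with the median, 14.3 kcal/mol, is 0.2 kcal/mol off, within the allowance. This step is itself among the 155 steps counted.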